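The bonds to make and to cut stand in `C[CH:3]([C:7](O)=[O:1])[CH:2](N)[OH:4]>>C[CH:3]=[C:7](O)[OH:1].N[CH:2]=[O:4]`. O1-H4 forms. H4-O4 breaks. C3-C2 breaks. A class here gathers steps in which the same bonds change; in this step a hydrogen-oxygen bond forms, a carbon-carbon bond breaks, a hydrogen-oxygen bond breaks, a carbon-carbon single bond becomes a double bond, a carbon-oxygen single bond becomes a double bond and a carbon-oxygen double bond becomes a single bond; its fellow members are steps that start from one molecule, from two public data sets, recomputed here. Membership goes by the changing bonds and by which of them share an atom, not by what else the molecule bears; the largest member has 10 non-hydrogen atoms.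

The starting molecule, `C[CH:3]([C:7](=[O:1])O)[CH:2](N)[OH:4]`, is a carboxylic acid with a side carbon bearing both an amino group and a hydroxyl group. C7 is the acid carbon, with the carbonyl oxygen O1 and a hydroxyl group of its own. C3 stands next to it and bears a methyl group and one hydrogen. C2 is joined to C3 and bears the amino group, one hydrogen and the hydroxyl oxygen O4, whose hydrogen is H4. At the saddle point the reacting atoms form a ring of six atoms: H4, O4, C2, C3, C7 and O1. C2-O4 rises to a double bond, C7-C3 rises to a double bond and C7-O1 drops to a single bond. Two molecules come out. One is formamide, `N[CH:2]=[O:4]`, with O4 now a carbonyl oxygen on C2. The other is the enediol `C[CH:3]=[C:7](O)[OH:1]`, in which C3 is doubly bonded to C7 and C7 now bears two hydroxyl groups, the new one being O1 with the former H4.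

Both barriers are electronic energies in the gas phase, counted from the minimum at the reactant end of the path, on geometries from B3LYP-D3(BJ)/def2-SVP. This step's barrier is 26.3 kcal/mol at B3LYP/def2-SVP and 25.8 kcal/mol at B3LYP-D3(BJ)/def2-SVP: it moves by -0.5 kcal/mol. Over 36 steps of the class, computed alike, that change has a median of -0.5 kcal/mol; its middle eight tenths run from -0.8 kcal/mol to 0.0 kcal/mol: this step lies inside that span. The class's median move is small, -0.5 kcal/mol, so it is the allowance that counts; take the barrier at B3LYP/def2-SVP of a next step computed alike and add the median of its class; the barrier at B3LYP-D3(BJ)/def2-SVP should lie within 0.5 kcal/mol of that: eight of ten or more of the counted steps lay inside. On this step itself the barrier at B3LYP/def2-SVP lies 0.5 kcal/mol from the one at B3LYP-D3(BJ)/def2-SVP; the median added brings it to 25.8 kcal/mol, 0.0 kcal/mol away: within the allowance. The 36 steps counted include this step.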